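Before trusting any number, look at what is drawn. The diazo compound `CC[C:9](C)=[N+:5]=[N-:2]` has its carbon C9 bonded to an ethyl group and a methyl group, and C9 is joined to N5, which is joined to the terminal N2. The alkyne `C[C:8]#[C:7]c1ccccn1` has two different ends: C7 bears a pyridyl ring and C8 bears a methyl group. The dipole has two different ends as well. What has to be known first, then, is which atom can meet which.

There are two answers. On path 2, C9 bonds to C7 and N2 bonds to C8: `CC[C:9](C)=[N+:5]=[N-:2].C[C:8]#[C:7]c1ccccn1>>CC[C@:9]1(C)[N:5]=[N:2][C:8](C)=[C:7]1c1ccccn1`. On path 1, C9 bonds to C8 and N2 bonds to C7: `CC[C:9](C)=[N+:5]=[N-:2].C[C:8]#[C:7]c1ccccn1>>CC[C@:9]1(C)[N:5]=[N:2][C:7](c2ccccn2)=[C:8]1C`. Each product, as drawn, holds a ring of five atoms. On either path C9-N5 drops to a single bond, and C7-C8 goes from triple as drawn in the alkyne to double as drawn in the product. The two paths differ in where the pyridyl ring ends up: on the ring carbon bonded to C9 on path 2, and on the ring carbon bonded to N2 on path 1.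

What could decide between the two before any energy is known? From the structures alone, the forecaster reasoned that C9 would be the nucleophilic end of the dipole. The forecaster reasoned that the pyridyl ring on C7 would act as an accepting group and that the methyl group on C8 would be a weak donor. It reasoned that the empty orbital of the alkyne should have its larger lobe on C8. The forecaster expected that C9 would pair with C8 and N2 with C7. It argued that negative charge developing on C7 would be taken up by the pyridyl ring. The forecaster thought that the alkyl groups on C9 should approach the methyl end more readily than the carbon bearing the ring. The forecaster expected that path 1 would have the lower barrier, and it guessed a size for the gap.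

Now the barriers. Energies are given in electronic energy at ωB97M-V/def2-TZVP//B3LYP-D3(BJ)/def2-SVP in the gas phase and a barrier is counted from the separated molecules, unless something else is named. The blind forecast that path 1 would have the lower barrier does not hold: the barrier in electronic energy above the separated molecules at ωB97M-V/def2-TZVP//B3LYP-D3(BJ)/def2-SVP in the gas phase on path 1, 12.5 kcal/mol, is higher than that on path 2, 9.9 kcal/mol. The blind forecast of 3.0 kcal/mol for the gap by which path 1 would lie below the other, both barriers taken in electronic energy above the separated molecules at ωB97M-V/def2-TZVP//B3LYP-D3(BJ)/def2-SVP in the gas phase, came out 5.6 kcal/mol too large.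

What do the two barriers say about the fork? Path 2 is favoured over path 1, of the paths computed, and the barrier in electronic energy above the separated molecules at ωB97M-V/def2-TZVP//B3LYP-D3(BJ)/def2-SVP in the gas phase of path 1 lies 2.6 kcal/mol above that of path 2.

And the products: what energy does each path reach? Path 2 comes to a reaction energy on path 2 of -62.8 kcal/mol in electronic energy between the separate, relaxed molecules of the two sides at ωB97M-V/def2-TZVP//B3LYP-D3(BJ)/def2-SVP in the gas phase. Path 1 comes to a reaction energy on path 1 of -63.8 kcal/mol in electronic energy between the separate, relaxed molecules of the two sides at ωB97M-V/def2-TZVP//B3LYP-D3(BJ)/def2-SVP in the gas phase.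

A barrier gives a height; the structure at the top is a separate question. In each transition state the reacting atoms form a ring of five atoms. How far have the new bonds come there? By bond order is meant the Wiberg bond order in the IAO basis, by charge the IAO charge, at B3LYP-D3(BJ)/def2-SVP. The transition state is early in both paths. On path 2, C9-C7 stands at 25% of its change in bond order at the transition state of path 2, and N2-C8 stands at 24% of its change in bond order. On path 1, C9-C8 stands at 31% of its change in bond order at the transition state of path 1, and N2-C7 stands at 18% of its change in bond order.

How is charge spread over the reacting atoms at these two points? For the diazo carbon, the charge on C9 at the transition state of path 2, 0.05 e, and that at the transition state of path 1, 0.03 e, are about the same. For the terminal nitrogen, the charge on N2 at the transition state of path 2, -0.13 e, is more negative than that at the transition state of path 1, -0.09 e. The alkyne carbons remain to be looked at. Path 2 shows C7 with a charge of -0.12 e at the transition state of path 2 and C8 with a charge of -0.03 e. Path 1 shows C7 with a charge of -0.08 e at the transition state of path 1 and C8 with a charge of -0.06 e.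

One check is left for a sceptic: what does the method behind the geometries give for the same two barriers? The barrier in electronic energy above the separated molecules at B3LYP-D3(BJ)/def2-SVP in the gas phase on path 1, 9.4 kcal/mol, is higher than that on path 2, 6.0 kcal/mol.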